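`COC(OC)[C:9]1=[CH:3][C@@H:7](C)[N:4]=[N:6][CH2:2]1`

Look at the carbons bonded to the nitrogens and at their neighbours: what do you find on them? C7 carries a methyl group and one hydrogen, C2 is a methylene, and C9, next to C2, carries a dimethoxymethyl group. Here is the reaction as drawn: `COC(OC)[C:9]1=[CH:3][C@@H:7](C)[N:4]=[N:6][CH2:2]1>>COC(OC)[C:9](/[CH:3]=[CH:7]\C)=[CH2:2].[N:4]#[N:6]`. As drawn, from left to right, this step is a retro-Diels-Alder loss of dinitrogen from a 3,6-dihydropyridazine to a diene.

What is the reactant? You have a six-membered ring of four carbons and two nitrogens, running C9, C3, C7, N4, N6, C2, with double bonds between N4 and N6 and between C9 and C3. Which bonds break? C7-N4 breaks and C2-N6 breaks, and the two nitrogens leave as one molecule, dinitrogen, in which N6-N4 rises to a triple bond. And what happens among the carbons? C3-C9 drops to a single bond, C7-C3 rises to a double bond, and C9-C2 rises to a double bond. The diene has C2 and C7 as its ends, and its C7-C3 double bond is drawn cis, with the methyl group and C9 on one side.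

Barriers are told in electronic energy, at B3LYP-D3(BJ)/def2-SVP; as its zero a barrier has the reactant at its lowest located minimum; a solvent model enters by single points alone, on the geometries optimised in the gas phase. For this step the calculation gives a barrier of 13.7 kcal/mol in the gas phase and of 16.5 kcal/mol in a conductor-like polarizable continuum model of acetonitrile: the change of medium shifts the barrier by +2.8 kcal/mol. Looking at all 345 counted steps of this class, eight of ten shifts lie from +0.8 kcal/mol to +2.3 kcal/mol, around a median of +1.9 kcal/mol; this step belongs to those counted and lies above that span. As for a further step of this class, the estimate of the barrier in the conductor-like model of acetonitrile is the value in the gas phase plus 1.9 kcal/mol, in most cases within 1.1 kcal/mol, the span's greatest distance from the median; such a margin leaves the continuum model's own error aside; the margin of this class is larger than half of its median shift (1.1 kcal/mol against 1.9 kcal/mol): in eight of ten counted steps the barrier shifts the same way, by +0.8 kcal/mol at one end and +2.3 kcal/mol at the other. Taking this step as the case, 13.7 kcal/mol plus 1.9 kcal/mol is 15.6 kcal/mol, and the calculation in the conductor-like model of acetonitrile has 16.5 kcal/mol; the two lie 0.9 kcal/mol apart, inside the margin; the barrier in the gas phase, left as it is, lies 2.8 kcal/mol from the value computed in the conductor-like model of acetonitrile; a step past the span's end nearer the median may still be inside the margin, which goes by the longer side.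

How often such an estimate holds was counted on some computed cases of the class; for further cases it may hold less often.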